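`[H]/N=[C:1](/N)[CH:3](C)[O:8][C:9](C)=O`

Question: for the step below, what does the barrier come to in two kinds of calculation, where does the gap between them stand among the steps of its class, and what allowance does that give a next step of the class?

As drawn, C1 bears an imine nitrogen and an amino group and is joined to C3, which carries one hydrogen and a methyl group; O8 links C3 to C9, the carbonyl carbon of an acetyl group: `[H]/N=[C:1](/N)[CH:3](C)[O:8][C:9](C)=O>>C[CH:3]=[O:8].[H]/N=[C:1](/N)[C:9](C)=O`. What changes in this step is this: a carbon-carbon bond forms, a carbon-carbon bond breaks, a carbon-oxygen bond breaks and a carbon-oxygen single bond becomes a double bond; the class of this step holds steps that start from one molecule, taken from two public data sets and computed anew, that share one pattern of such changes with it. Membership goes by the changing bonds and by which of them share an atom, not by what else the molecule bears; the largest member has 10 non-hydrogen atoms.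

The reactant is an acetate ester, with O8 as its ester oxygen, bound to C3 and C9 and to nothing else. Its alcohol carbon C3 stands next to C1, the carbon bearing both nitrogens. This one neutral molecule splits into two neutral molecules. C3-C1 breaks, C9-O8 breaks, C9-C1 forms as a new bond, and C3-O8 rises to a double bond. At the saddle point the reacting atoms C1, C3, O8 and C9 form a ring of four atoms. In the product `[H]/N=[C:1](/N)[C:9](C)=O`, C1 now bears C9, a ketone carbon with its methyl group and carbonyl oxygen. In the product `C[CH:3]=[O:8]`, acetaldehyde, C3 now bears O8 as its carbonyl oxygen.

On geometries from B3LYP-D3(BJ)/def2-SVP throughout: electronic energies in the gas phase, with barriers from the minimum at the reactant end of the path. 86.4 kcal/mol at M06-2X/def2-TZVP, 85.5 kcal/mol at ωB97M-V/def2-TZVP: this step's barrier moves by -0.9 kcal/mol between the two. The 107 steps of its class computed alike show -1.2 kcal/mol in the median for that change, eight of ten between -2.2 kcal/mol and 0.0 kcal/mol: this step lies inside that span. Take the barrier at M06-2X/def2-TZVP of a next step computed alike and add the median of its class; the barrier at ωB97M-V/def2-TZVP should lie within 1.2 kcal/mol of that: the sum lay that near in eight of ten or more of the steps counted. Taken as it is, this step's barrier at M06-2X/def2-TZVP misses the one at ωB97M-V/def2-TZVP by 0.9 kcal/mol; with the median added the sum reads 85.2 kcal/mol and misses by 0.3 kcal/mol: within the allowance. This step is itself among the 107 steps counted.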